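Note to self, start from the drawing: `COC(=O)C[N:9]=[N+:5]=[N-:2].C/[CH:7]=[CH:4]/[N+](=O)[O-]>>COC(=O)C[N:9]1[N:5]=[N:2][C@H:4]([N+](=O)[O-])[C@H:7]1C`. C4 carries the nitro group, and its neighbour C7 carries a methyl group. N9 sits at one end of the azide chain and carries the methylene of the methyl ester. N2 at the other end is bare, and N5 stands between them. Two bonds form, N9-C7 and N2-C4. C7-C4 drops to a single bond, and so does N9-N5. The product is a five-membered ring of three nitrogens and two carbons.

The step drawn here, read from left to right, is a 1,3-dipolar cycloaddition of an azide to an alkene.

What should the barrier be from the structures alone? The forecaster reasoned that the nitro group would pull density strongly out of the double bond. It thought the methyl group on C7 would counteract part of that activation. The forecaster argued that azides are comparatively poor dipoles with a wide energy gap to most partners. For the reaction energy, the forecaster reasoned that two pi bonds would be traded for two new sigma bonds between nitrogen and carbon. It expected a clearly exothermic step. It judged those sigma bonds to be only moderately strong. It also expected the azide to give up its stabilisation and the nitro group its conjugation with the alkene.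

Now the climb itself. Unless something else is named, barriers are counted from the separated molecules and given in electronic energy, in the gas phase, at ωB97M-V/def2-TZVP//B3LYP-D3(BJ)/def2-SVP. The calculation gives a barrier of 14.7 kcal/mol above the separated molecules, in electronic energy at ωB97M-V/def2-TZVP//B3LYP-D3(BJ)/def2-SVP in the gas phase. The blind forecast of 19.0 kcal/mol for the barrier in electronic energy above the separated molecules at ωB97M-V/def2-TZVP//B3LYP-D3(BJ)/def2-SVP in the gas phase proved 4.3 kcal/mol too high.

Next, the other kinds of energy for the same saddle point. Zero-point energy brings in a barrier of 16.1 kcal/mol above the separated molecules, in electronic energy with zero-point energy at ωB97M-V/def2-TZVP//B3LYP-D3(BJ)/def2-SVP in the gas phase. Enthalpy comes with a barrier of 15.5 kcal/mol above the separated molecules, in enthalpy at ωB97M-V/def2-TZVP//B3LYP-D3(BJ)/def2-SVP in the gas phase.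

The free energy of activation is the difference in free energy between the saddle point and the starting molecules, the quantity that enters a rate expression. The harmonic treatment gives a barrier of 29.7 kcal/mol above the separated molecules, in free energy (harmonic, 1 atm) at ωB97M-V/def2-TZVP//B3LYP-D3(BJ)/def2-SVP in the gas phase. Handling the low modes separately leads to a barrier of 30.3 kcal/mol above the separated molecules, in free energy (low modes after Grimme, 1 atm) at ωB97M-V/def2-TZVP//B3LYP-D3(BJ)/def2-SVP in the gas phase. The standard state comes next, with a barrier of 27.8 kcal/mol above the separated molecules, in free energy (harmonic, 1 M) at ωB97M-V/def2-TZVP//B3LYP-D3(BJ)/def2-SVP in the gas phase. The low-mode version of that state stands at a barrier of 28.4 kcal/mol above the separated molecules, in free energy (low modes after Grimme, 1 M) at ωB97M-V/def2-TZVP//B3LYP-D3(BJ)/def2-SVP in the gas phase.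

Now where the step leads. The step has a -29.8 kcal/mol reaction energy between the separate, relaxed molecules of the two sides, in electronic energy at ωB97M-V/def2-TZVP//B3LYP-D3(BJ)/def2-SVP in the gas phase. The blind forecast of -22.0 kcal/mol for the reaction energy in electronic energy between the separate, relaxed molecules of the two sides at ωB97M-V/def2-TZVP//B3LYP-D3(BJ)/def2-SVP in the gas phase proved 7.8 kcal/mol too high. The path has a -22.7 kcal/mol reaction energy between the minima at the two ends of the path, in electronic energy at ωB97M-V/def2-TZVP//B3LYP-D3(BJ)/def2-SVP in the gas phase. It also has a -16.8 kcal/mol reaction energy between the minima at the two ends of the path, in electronic energy at B3LYP-D3(BJ)/def2-SVP in the gas phase.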